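`O=C1CC[N+:8](=[CH2:6])[N-:1]1.CO[CH:9]=[CH2:2]>>CO[C@H:9]1[CH2:6][N:8]2CCC(=O)[N:1]2[CH2:2]1`

`O=C1CC[N+:8](=[CH2:6])[N-:1]1.C1CC1[CH:9]=[CH2:2]>>O=C1CC[N:8]2[CH2:6][C@H:9](C3CC3)[CH2:2][N:1]12`

The two reactions drawn here belong to one class: read from left to right, each is a 1,3-dipolar cycloaddition of an azomethine imine to an alkene.

Both reactions use the same dipole and an alkene with a bare methylene end. The dipole is a five-membered ring holding two adjacent nitrogens, a carbonyl carbon and two methylene carbons. N8 carries the positive charge and is double-bonded to C6, a methylene outside the ring; N1 carries the negative charge and is joined to the carbonyl carbon. Each alkene has a terminal methylene, C2, double-bonded to C9, a carbon with one hydrogen. Two bonds form in each reaction: C6-C9 and N1-C2. The C6-N8 bond drops to a single bond, and the C9-C2 bond drops to a single bond. The one group that is changed stands directly on C9, a reacting atom: in the methoxy member it is a methoxy group, attached through its oxygen; in the cyclopropyl member it is a cyclopropyl ring, attached through one of its carbons. Each product is a neutral bicycle of two five-membered rings that share a nitrogen-nitrogen bond. The new ring runs N8, C6, C9, C2, N1, and the changed group stays on C9.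

Gaps of 1.0 kcal/mol or less are left uncalled; the level B3LYP-D3(BJ)/def2-SVP and the gas phase apply to every barrier here; a barrier means, for both members, the height above the separated molecules; each structure is optimised at B3LYP-D3(BJ)/def2-SVP, and the harmonic frequencies are computed on it at the same level; 298.15 K and 1 atm, ideal gas, are the conditions of the free energies; from two separated molecules a barrier in free energy also counts the free motion that is lost when the two move as one at the saddle point, which the electronic energy leaves out.

The methoxy member's barrier stands at 11.0 kcal/mol and the cyclopropyl member's at 7.7 kcal/mol in electronic energy; between the two lies a gap of 3.3 kcal/mol, the cyclopropyl member being the lower.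

The methoxy member comes to a barrier of 25.0 kcal/mol in free energy, the cyclopropyl member to one of 22.8 kcal/mol: the cyclopropyl member has the lower barrier, by 2.2 kcal/mol.

With the change of the kind of energy the methoxy member's barrier moves by +14.0 kcal/mol and the cyclopropyl member's by +15.1 kcal/mol; taken as the cyclopropyl member's barrier less the methoxy member's, the gap is -3.3 kcal/mol in electronic energy and -2.2 kcal/mol in free energy, a move of 1.1 kcal/mol.

With 66 pairs of 96 reactions of this class counted, by size, the median move is 15.1 kcal/mol for a barrier and 0.5 kcal/mol for a gap, and eight gaps of ten move by 1.0 kcal/mol or less; where the gap is called in electronic energy, in 42 pairs, the order holds in free energy in 38, turns in none and is too close to call in 4; this pair is among those counted.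

With a further pair of the class in view, the gap in free energy is usually found within 1.0 kcal/mol of the gap in electronic energy; against a gap's 0.5 kcal/mol, a barrier's own median move is 15.1 kcal/mol: twice as much or more; how true the harmonic treatment is lies outside these numbers.

The gap of this pair moves by 1.1 kcal/mol, which lies beyond the 1.0 kcal/mol that covers eight cases of ten; the cyclopropyl member has the lower barrier in electronic energy and in free energy alike: the order holds.

How often such an estimate holds was counted on some computed cases of the class; for further cases it may hold less often.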